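What has to happen in `c1ccc(O/[CH:4]=[CH:6]\[O:9][CH2:8][CH:3]=[CH2:7])cc1` before it is `c1ccc(O[C@@H:4]([CH2:7][CH:3]=[CH2:8])[CH:6]=[O:9])cc1`? One bond forms, C4-C7, and one breaks, O9-C8. The drawn structures show the remaining changes. C6-O9 rises to a double bond. C8-C3 rises to a double bond. C4-C6 drops to a single bond. C3-C7 drops to a single bond. The phenoxy group stays on C4 throughout, and C6 ends as the carbon of an aldehyde.

What does the saddle point look like? There the reacting atoms form a ring of six atoms, in a chair shape. The saddle point and the minima on both sides were optimised at B3LYP-D3(BJ)/def2-SVP; every other level enters as a single point on those structures.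

A sceptic now wants to know three things. How high is the barrier at the level that found the structures? What do the other levels give for it? And how much energy does the step release at each level? Before any energy, the convention: what follows is electronic energy at B3LYP-D3(BJ)/def2-SVP in the gas phase wherever nothing else is named, with each barrier counted from the reactant at its lowest located minimum.

For the climb from the allyl ether to the chair, the calculation finds a 25.7 kcal/mol barrier in electronic energy above the reactant at its lowest located minimum at B3LYP-D3(BJ)/def2-SVP in the gas phase. What remains when the dispersion term is left out? Then the result is a 30.8 kcal/mol barrier in electronic energy above the reactant at its lowest located minimum at B3LYP/def2-SVP//B3LYP-D3(BJ)/def2-SVP in the gas phase. Next in line stands a 33.0 kcal/mol barrier in electronic energy above the reactant at its lowest located minimum at M06-2X/6-31G(d)//B3LYP-D3(BJ)/def2-SVP in the gas phase. With the other basis set there is a 32.6 kcal/mol barrier in electronic energy above the reactant at its lowest located minimum at M06-2X/6-311+G(d,p)//B3LYP-D3(BJ)/def2-SVP in the gas phase. The remaining level yields a 32.9 kcal/mol barrier in electronic energy above the reactant at its lowest located minimum at ωB97X-D/def2-TZVP//B3LYP-D3(BJ)/def2-SVP in the gas phase.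

Now the energy of the step itself. The optimisation level has a reaction energy in electronic energy between the separate, relaxed molecules of the two sides at B3LYP-D3(BJ)/def2-SVP in the gas phase that comes to -18.5 kcal/mol. Computed in turn are a reaction energy in electronic energy between the separate, relaxed molecules of the two sides at B3LYP/def2-SVP//B3LYP-D3(BJ)/def2-SVP in the gas phase that comes to -17.2 kcal/mol, then a reaction energy in electronic energy between the separate, relaxed molecules of the two sides at M06-2X/6-31G(d)//B3LYP-D3(BJ)/def2-SVP in the gas phase that comes to -19.1 kcal/mol. After these come a reaction energy in electronic energy between the separate, relaxed molecules of the two sides at M06-2X/6-311+G(d,p)//B3LYP-D3(BJ)/def2-SVP in the gas phase that comes to -19.5 kcal/mol and a reaction energy in electronic energy between the separate, relaxed molecules of the two sides at ωB97X-D/def2-TZVP//B3LYP-D3(BJ)/def2-SVP in the gas phase that comes to -20.6 kcal/mol.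

How do the barriers stand against that of the optimisation level? At B3LYP-D3(BJ)/def2-SVP, in electronic energy, the D3(BJ) dispersion term lowers the barrier, counted from the reactant at its lowest located minimum, by 5.2 kcal/mol. In electronic energy in the gas phase, the change from B3LYP-D3(BJ)/def2-SVP to M06-2X/6-31G(d)//B3LYP-D3(BJ)/def2-SVP raises the barrier, counted from the reactant at its lowest located minimum, by 7.4 kcal/mol. In electronic energy in the gas phase, the change from B3LYP-D3(BJ)/def2-SVP to M06-2X/6-311+G(d,p)//B3LYP-D3(BJ)/def2-SVP raises the barrier, counted from the reactant at its lowest located minimum, by 7.0 kcal/mol. In electronic energy in the gas phase, the change from B3LYP-D3(BJ)/def2-SVP to ωB97X-D/def2-TZVP//B3LYP-D3(BJ)/def2-SVP raises the barrier, counted from the reactant at its lowest located minimum, by 7.2 kcal/mol.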